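A: The problem as it is set: take the step `C=[C:2]=[N:3][CH:4]1N[C:1]1=C>>C=[c:2]1[n:3][cH:4][nH][c:1]1=C`, in which `C=C=NC1NC1=C` gives `C=c1nc[nH]c1=C`. How high is the barrier, and where does the transition state stand between the two sides? The convention for the answer: barriers are counted from the reactant as the data set optimised it on its own; unless something else is named they are given in electronic energy, in the gas phase, at B3LYP-D3/TZVP. The saddle point and the energies, at B3LYP-D3/TZVP, come from the RGD1 data set, which assigned the saddle point to this reaction with a trained classifier and reports no path followed from it at a DFT level; ours, on the data set's geometries, are the bond orders and charges, at B3LYP-D3(BJ)/def2-SVP. The data set lists this step in the opposite direction: the side told here as the reactant is the one that it lists as the product, and the barrier told here is counted from the data set's own energies of the saddle point and of that side.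

B: Begin with the drawing. What is bonded to what?

A: In the reactant, C1 and C4 sit with a nitrogen that bears a hydrogen in a ring of three atoms. C1 carries a methylene group outside the ring. C4 carries N3, and N3 is doubly bonded to C2, which in turn is doubly bonded to a terminal methylene group. In the product, C1, C2, N3, C4 and the nitrogen with its hydrogen make a ring of five atoms.

B: Which bonds must change, then?

A: C1-C4 breaks and C1-C2 forms. The reacting atoms C1, C2, N3 and C4 make a ring of four atoms at the transition state.

B: What would one say of the barrier from the structures alone?

A: The forecaster reasoned that the small ring with its outside methylene group should make stretching of C1-C4 cheap. It reasoned that the two nitrogens beside C4 would spread out whatever deficiency develops there. The forecaster thought that C2 would readily accept attack by a carbon, and that the five-membered product would be much the better side in energy. The forecaster concluded that the barrier should be that of an easy thermal ring expansion.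

B: And the geometry at the saddle point?

A: With so much driving force, the forecaster expected a saddle point close to the reactant. It expected C1-C4 to be only partly broken there, and it expected C1-C2 to be still long.

B: Now the energies. What does the calculation give for the climb?

A: The calculation gives a 53.6 kcal/mol barrier in electronic energy at B3LYP-D3/TZVP in the gas phase (above the reactant as the data set optimised it on its own). On the barrier: the blind forecast of 18.0 kcal/mol for the barrier in electronic energy at B3LYP-D3/TZVP in the gas phase (above the reactant as the data set optimised it on its own) was 35.6 kcal/mol too low.

B: What of the balance between the two sides?

A: For that the calculation gives a reaction energy of -55.3 kcal/mol in electronic energy at B3LYP-D3/TZVP in the gas phase (between the molecules of the two sides, each as the data set optimised it on its own). The way back has a reverse barrier of 108.8 kcal/mol in electronic energy at B3LYP-D3/TZVP in the gas phase (above the product as the data set optimised it on its own).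

B: Then the two distances.

A: The saddle point shows lengths of 1.79 Å for C1-C4 and 2.13 Å for C1-C2 at the transition state. On the breaking bond: the forecast of 2.05 Å for C1-C4 was 0.26 Å too long. On the forming bond: the forecast of 2.25 Å for C1-C2 was 0.12 Å too long, which counts as a hit.

B: Lengths alone say nothing of how much bonding there is. What measure do you use?

A: A word on terms: by bond order is meant the Wiberg bond order in the IAO basis, by charge the IAO charge, at B3LYP-D3(BJ)/def2-SVP on the data set's geometries. The calculation gives a C1-C4 bond order of 0.54 at the transition state and a C1-C2 bond order of 0.34. On how far each has come: C1-C4 stands at 44% of its change in bond order, and C1-C2 stands at 33% of its change in bond order.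

B: And the two bonds at N3, which close the ring of four?

A: There the calculation gives a C2-N3 bond order of 1.64 and a C4-N3 bond order of 1.24.

B: Is charge piling up on the carbons?

A: The calculation puts 0.02 e on C1, 0.20 e on C2 and 0.14 e on C4.

B: That leaves the position of the saddle point.

A: On the average of the two: the two forming and breaking bonds have made 38% of their change in bond order on average. On the position: the transition state is early.

In short: a barrier of 53.6 kcal/mol in electronic energy at B3LYP-D3/TZVP in the gas phase (above the reactant as the data set optimised it on its own); an early transition state.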